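`O=c1o[cH:9][cH:2][cH:6][cH:3]1.CC(C)/[CH:7]=[CH:1]/C>>CC(C)[C@@H:7]1[C@H:3]2C(=O)O[C@H:9]([CH:2]=[CH:6]2)[C@H:1]1C`

`O=c1o[cH:9][cH:2][cH:6][cH:3]1.CCOC(=O)/[CH:7]=[CH:1]/C>>CCOC(=O)[C@@H:7]1[C@H:3]2C(=O)O[C@H:9]([CH:2]=[CH:6]2)[C@H:1]1C`

The pair shown is made of two reactions of a single class: from left to right as drawn, a Diels-Alder reaction of a 2-pyrone with an alkene each time.

The isopropyl member and the ethoxycarbonyl member share one molecule on the left-hand side, the pyrone `O=c1o[cH:9][cH:2][cH:6][cH:3]1`, a six-membered ring in which C3 is bonded to the ring carbonyl carbon, C9 to the ring oxygen, and C6 and C2 lie between them. Beside it stands an alkene with a double bond between C7 and C1 and a methyl group on C1: `CC(C)/[CH:7]=[CH:1]/C` in the isopropyl member, `CCOC(=O)/[CH:7]=[CH:1]/C` in the ethoxycarbonyl member. The right-hand side of each reaction is one molecule: `CC(C)[C@@H:7]1[C@H:3]2C(=O)O[C@H:9]([CH:2]=[CH:6]2)[C@H:1]1C` for the isopropyl member, `CCOC(=O)[C@@H:7]1[C@H:3]2C(=O)O[C@H:9]([CH:2]=[CH:6]2)[C@H:1]1C` for the ethoxycarbonyl member. Two bonds form, C3-C7 and C9-C1, and these join the two molecules of the left-hand side. Each product is bicyclic: a six-membered carbon ring carries the lactone unit as a bridge. No connection between two atoms is gone; what is gone are double bonds. C7-C1 drops to a single bond, as do C3-C6 and C2-C9, and C6-C2 rises to a double bond. The changed group is the one on C7: an isopropyl group, bonded through its central carbon, in the isopropyl member, and an ethoxycarbonyl group, bonded through its carbonyl carbon, in the ethoxycarbonyl member. On the left-hand side this group sits on an atom of the double bond to C1; on the right-hand side it sits on that same atom, now bonded to C3 as well.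

A reaction energy is, for both members, the difference between the separate, relaxed molecules of the two sides, left-hand side subtracted from right-hand side; only the medium changes; the reaction energies stay electronic and at B3LYP-D3(BJ)/def2-SVP; lower means more negative or less positive, and a lower member is named only where the two differ by more than 1.0 kcal/mol; the same structures, those optimised in the gas phase, are used in both media.

In the gas phase, -25.2 kcal/mol is computed as the reaction energy of the isopropyl member, -23.5 kcal/mol as that of the ethoxycarbonyl member; the isopropyl member's reaction energy is the lower of the two, by 1.7 kcal/mol.

For the reaction energy in a conductor-like polarizable continuum model of acetonitrile the calculation returns -24.8 kcal/mol for the isopropyl member and -21.8 kcal/mol for the ethoxycarbonyl member; the isopropyl member's reaction energy is the lower of the two, by 3.0 kcal/mol.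

Subtracting the isopropyl member's reaction energy from the ethoxycarbonyl member's gives the energy of a formal exchange: the ethoxycarbonyl member's reaction forwards, the isopropyl member's backwards.

On going from the gas phase to the conductor-like model of acetonitrile the reaction energy of the isopropyl member shifts by +0.4 kcal/mol, the one of the ethoxycarbonyl member by +1.7 kcal/mol: the difference goes from +1.7 kcal/mol to +3.0 kcal/mol, a change of 1.3 kcal/mol.

In this class, where 178 pairs of 125 reactions are counted, the median shift of a reaction energy is 1.0 kcal/mol in size, the median change of a difference 0.4 kcal/mol; eight in ten differences change by 0.8 kcal/mol or less; a lower member can be named in the gas phase in 124 pairs: in the conductor-like model of acetonitrile the same member is lower in 115, the other in none, and the call is too close in 9; this pair is part of that count.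

If a further pair from the class is to be judged, take the difference as it stands in the gas phase and use that value in the conductor-like model of acetonitrile: eight pairs out of ten stay within 0.8 kcal/mol; of the 124 ranked pairs the ranking survives in 115; single reaction energies are shifted at least twice as much, 1.0 kcal/mol against 0.4 kcal/mol in the median; agreement between the two settings is counted; the accuracy of the continuum model is a separate matter.

The rule, applied to this pair, misses by 1.3 kcal/mol, outside the 0.8 kcal/mol allowed; the isopropyl member stays the lower member, in the gas phase and in the conductor-like model of acetonitrile.

How often such an estimate holds was counted on some computed cases of the class; for further cases it may hold less often.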